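`Br[C:2]#[N+:7][O-:8].c1coc([C:5]2=[CH:4]CCC2)c1`

Today we vary one position only: the group on C5. Seven groups are tried there, namely 2-furyl, 3-furyl, 1,3-dioxolan-2-yl, 2-pyridyl, trifluoroacetyl, 3-pyridyl and 4-pyridyl. Let us write down one member, the 2-furyl one: `Br[C:2]#[N+:7][O-:8].c1coc([C:5]2=[CH:4]CCC2)c1>>Br[C:2]1=[N:7][O:8][C@:5]2(c3ccco3)CCC[C@H:4]12`.

Look at the left side with me. The first reactant, `Br[C:2]#[N+:7][O-:8]`, is the same molecule in all seven members: you have bromine on C2, then N7, then O8. The second reactant, `c1coc([C:5]2=[CH:4]CCC2)c1`, is a five-membered carbon ring with its double bond between C4 and C5.

What must happen? Read the right side. Two new bonds form, C2-C4 and O8-C5, while C2-N7 drops from a triple to a double bond and C4-C5 drops to a single bond. The reacting atoms C2, N7, O8, C5 and C4 form a ring of five atoms at the transition state, in every member of the series.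

Where does the variation sit? Right on C5, the atom that receives O8, while C4 carries a hydrogen in all seven. You can sort the groups by what is drawn. The 2-furyl and 3-furyl members carry a five-membered ring with one oxygen; C5 is bonded to the carbon next to that oxygen in the 2-furyl member and to the carbon beyond it in the 3-furyl member. The 2-pyridyl, 3-pyridyl and 4-pyridyl members carry a six-membered ring with one nitrogen. That nitrogen stands next to the carbon bonded to C5 in the 2-pyridyl member, one atom removed from it in the 3-pyridyl member and across the ring from it in the 4-pyridyl member. The 1,3-dioxolan-2-yl member has a saturated five-membered ring with two oxygens, bonded to C5 through the carbon between them. The trifluoroacetyl member brings an open chain: a carbonyl carbon on C5, with a trifluoromethyl group beyond it.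

How high is the barrier in each member? Unless the sentence names something else, read every energy as electronic energy at ωB97M-V/def2-TZVP on geometries from B3LYP-D3(BJ)/def2-SVP in the gas phase and every barrier as measured from the separated molecules. Begin with the two furyl groups: the barrier in electronic energy above the separated molecules at ωB97M-V/def2-TZVP//B3LYP-D3(BJ)/def2-SVP in the gas phase for the 2-furyl member, 8.5 kcal/mol, and that for the 3-furyl member, 8.8 kcal/mol, are about the same. Next, set the 1,3-dioxolan-2-yl member beside the 2-pyridyl one: the barrier in electronic energy above the separated molecules at ωB97M-V/def2-TZVP//B3LYP-D3(BJ)/def2-SVP in the gas phase for the 1,3-dioxolan-2-yl member, 7.8 kcal/mol, and that for the 2-pyridyl member, 7.0 kcal/mol, are about the same. Now put the open chain beside the 3-pyridyl ring: the barrier in electronic energy above the separated molecules at ωB97M-V/def2-TZVP//B3LYP-D3(BJ)/def2-SVP in the gas phase for the trifluoroacetyl member, 7.6 kcal/mol, and that for the 3-pyridyl member, 8.0 kcal/mol, are about the same. That leaves an 8.0 kcal/mol barrier in electronic energy above the separated molecules at ωB97M-V/def2-TZVP//B3LYP-D3(BJ)/def2-SVP in the gas phase for the 4-pyridyl member. The calculation finds a range of 1.8 kcal/mol between the lowest and the highest value of the barrier in electronic energy above the separated molecules at ωB97M-V/def2-TZVP//B3LYP-D3(BJ)/def2-SVP in the gas phase in the series.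

Which other quantity changes from member to member along with the barrier? Take the reaction energy. In rising order of the reaction energy in electronic energy between the separate, relaxed molecules of the two sides at ωB97M-V/def2-TZVP//B3LYP-D3(BJ)/def2-SVP in the gas phase: the 1,3-dioxolan-2-yl member, -65.3 kcal/mol; the 2-pyridyl member, -62.7 kcal/mol; the 3-pyridyl member, -60.5 kcal/mol, and the 4-pyridyl member, -60.3 kcal/mol, and the 3-furyl member, -60.1 kcal/mol, about the same; the 2-furyl member, -58.8 kcal/mol; the trifluoroacetyl member, -56.0 kcal/mol.

Now look at the transition state itself. How far have the new bonds come? The charges are IAO charges and the bond orders are of Wiberg's kind, in the IAO basis, at B3LYP-D3(BJ)/def2-SVP. The transition state is early in all seven members. In numbers, the two forming bonds have made 21% of their change in bond order on average at the transition state of the trifluoroacetyl member, and the two forming bonds have made 19% of their change in bond order on average at the transition state of the 2-furyl member.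

How evenly do the bonds change? In rising order of the synchronicity at the transition state: the 2-furyl member, 0.68, and the trifluoroacetyl member, 0.70, and the 3-furyl member, 0.71, and the 2-pyridyl member, 0.72, and the 3-pyridyl member, 0.73, and the 4-pyridyl member, 0.73, about the same; the 1,3-dioxolan-2-yl member, 0.83.

Then the charges. Take C5 itself, the carrier of the group. In the trifluoroacetyl member you find C5 with a charge of -0.06 e at the reactant end of the path for the trifluoroacetyl member and C5 with a charge of -0.04 e at the transition state of the trifluoroacetyl member. The 3-furyl member has C5 with a charge of 0.00 e at the reactant end of the path for the 3-furyl member and C5 with a charge of 0.04 e at the transition state of the 3-furyl member. Move along the double bond to C4: in rising order of the charge on C4 at the transition state: the 1,3-dioxolan-2-yl member, -0.15 e, and the 2-furyl member, -0.15 e, and the 3-furyl member, -0.15 e, and the 3-pyridyl member, -0.14 e, and the 4-pyridyl member, -0.14 e, and the 2-pyridyl member, -0.13 e, about the same; the trifluoroacetyl member, -0.10 e.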